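A methyl group sits on a carbonyl carbon and a bromophenyl ring sits on an alkyne carbon, and the drawn reaction puts both beside the atoms that react: `C[C:8](=[O:9])[CH:6]=[C:1]=[O:10].Brc1ccc([C:5]#[CH:2])cc1>>C[c:8]1[o:9][cH:2][c:5](-c2ccc(Br)cc2)[c:1](=[O:10])[cH:6]1`. The step drawn here, read from left to right, is a [4+2] cycloaddition of an alpha-oxoketene with an alkyne to a 4H-pyran-4-one.

In `C[C:8](=[O:9])[CH:6]=[C:1]=[O:10]` the chain runs from the methyl group to C8, which carries the carbonyl oxygen O9. C8 is joined to C6, a carbon with one hydrogen, and C6 is double-bonded to C1. C1 is the ketene carbon, with O10 double-bonded to it, and it bears no hydrogen. The four atoms O9, C8, C6 and C1 make up the stretch that takes on the alkyne. In `[CH:2]#[C:5]c1ccc(Br)cc1` the triple bond lies between C5 and C2. C5 carries the phenyl ring, with bromine on the ring carbon opposite the point of attachment. C2 is the end of the alkyne and carries one hydrogen.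

Two bonds form, both to the alkyne: O9 binds C2 in the new O9-C2 bond, and the ketene carbon binds C5 in the new C1-C5 bond. C2-C5 drops from a triple to a double bond. O9-C8 drops to a single bond, C6-C1 drops to a single bond, and C8-C6 rises to a double bond. No bond breaks outright, and every hydrogen keeps its carbon. The new six-membered ring holds one oxygen, O9, and five carbons. C1 stands in it as a ring ketone with O10, between C6 and C5, and C5 keeps its bromophenyl ring and C8 its methyl group.

Both barriers are electronic energies in the gas phase, counted from the separated molecules, on geometries from B3LYP-D3(BJ)/def2-SVP. At B3LYP-D3(BJ)/def2-SVP this step's barrier is 16.9 kcal/mol, at ωB97M-V/def2-TZVP 25.0 kcal/mol: a move by +8.1 kcal/mol. The class's own record, 47 steps computed alike: a median move of +7.3 kcal/mol, eight of ten from +6.1 kcal/mol to +8.3 kcal/mol: this step lies inside that span. The barrier at B3LYP-D3(BJ)/def2-SVP with the class's median added came within 1.2 kcal/mol of the barrier at ωB97M-V/def2-TZVP in eight of ten or more of these steps: allow for as much on a next step of the class. On this step itself 16.9 kcal/mol with the median added gives 24.2 kcal/mol, 0.8 kcal/mol from the 25.0 kcal/mol at ωB97M-V/def2-TZVP: within that allowance.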